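Bonds to make and break in `[N-:3]=[N+:8]=[O:4].c1cncc([C:9]#[CH:1])c1>>c1cncc(-[c:9]2[o:4][n:8][n:3][cH:1]2)c1`: O4-C9 and N3-C1 are the two that have to be made. The step drawn here, read from left to right, is a 1,3-dipolar cycloaddition of nitrous oxide to an alkyne.

On the left stand two molecules. The first, `[N-:3]=[N+:8]=[O:4]`, is a chain of three atoms with N8 in the middle, double-bonded to both ends; N8 carries the formal plus charge and the end atom N3 the formal minus charge, while O4 is formally neutral. The second, `[CH:1]#[C:9]c1cccnc1`, is a pyridine with an ethynyl group on the ring carbon meta to the ring nitrogen. On the right stands one molecule, `c1cncc(-[c:9]2[cH:1][n:3][n:8][o:4]2)c1`, an oxadiazole carrying that pyridine ring. The new five-membered ring reads O4, N8, N3, C1, C9 and back to O4.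

The new bond O4-C9 puts the oxygen on the alkyne carbon that carries the pyridine ring. The new bond N3-C1 puts the end nitrogen on the alkyne carbon that carries the hydrogen. Nothing has to break outright. C9-C1 starts as a triple bond and ends as a bond of the new ring, and O4-N8 and N8-N3 start as double bonds and end as bonds of that ring. The formal charges of N3 and N8 are absent from the product as drawn.

The geometries, the harmonic frequencies and the energies all come from one level, B3LYP-D3(BJ)/def2-SVP in the gas phase; in this class two molecules become one; each reaction energy is the difference between the separate, relaxed molecules of the two sides: what the product side has, less what the reactant side has; 298.15 K, every species an ideal gas at 1 atm; the entropy term means minus the temperature times the entropy of the product side less that of the reactant side, so lost entropy shows as a plus. A correction of +14.6 kcal/mol leads from this step's reaction energy of -45.4 kcal/mol in electronic energy to -30.8 kcal/mol in free energy. By itself the entropy term is +12.2 kcal/mol: of two molecules' translation and rotation only one molecule's is left in the product; zero-point energy and thermal enthalpy make up the other +2.4 kcal/mol of the correction. For the 30,148 computed steps of whatever class in which two molecules become one, the largest with 28 non-hydrogen atoms, +18.1 kcal/mol is the median correction, and from +16.0 kcal/mol to +19.8 kcal/mol lie four in five; for a step whose class is not counted, that gives the rule by the count of molecules: electronic reaction energy plus 18.1 kcal/mol, margin 2.1 kcal/mol. That count is mostly of cycloadditions, though, and a whole class of any kind can lie outside its margin, often at about 15 kcal/mol. For the 119 steps counted in this class alone the correction has a median of +15.0 kcal/mol and spans +14.5 kcal/mol to +16.3 kcal/mol in four cases of five; this step lies inside that range. To estimate the reaction energy in free energy of a further step of this class, add 15.0 kcal/mol to its electronic reaction energy and allow a margin of 1.3 kcal/mol, and at least four in five of the counted corrections lie that near the median; both margins are on the correction between the two kinds of energy, neither on the level's own error. For this step the estimate by the count of molecules is -27.3 kcal/mol, the computed value -30.8 kcal/mol: 3.5 kcal/mol away, outside the count's margin of 2.1 kcal/mol. The class's rule on this step: -45.4 kcal/mol plus 15.0 kcal/mol gives -30.4 kcal/mol, which lies 0.4 kcal/mol from the computed -30.8 kcal/mol, inside the class's margin of 1.3 kcal/mol; on this step the class's rule is the closer of the two.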